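How do the two molecules in `[CH2:9]=[N+:6]=[N-:1].C/[N:5]=[CH:8]/CC(F)F>>C[N:5]1[N:1]=[N:6][CH2:9][C@H:8]1CC(F)F` join up to make that ring?

Start with the bonds. C9-C8 forms and N1-N5 forms, and these two new bonds close a ring of five atoms: N5, N1, N6, C9 and C8. None is drawn as breaking outright; instead, C9-N6 drops to a single bond, and so does C8-N5. N6-N1 is drawn double on both sides of the arrow. As drawn, from left to right, this step is a 1,3-dipolar cycloaddition of a diazo compound to an imine. Partner A is `[CH2:9]=[N+:6]=[N-:1]`, which bears N1, N6 and C9, and partner B is `C/[N:5]=[CH:8]/CC(F)F`, which bears N5 and C8. Now look at what sits on the reacting atoms. C9 is a methylene end, N5 carries a methyl group, and C8 carries one hydrogen and a two-carbon chain ending in two fluorines.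

So, what do we need to ask? How long are the new bonds at the saddle point, and which has come further? The optimised saddle point has C9-C8 at 2.05 Å and N1-N5 at 2.24 Å at the transition state. Set beside those stand C9-C8 measuring 1.54 Å at the product end of the path and N1-N5 measuring 1.37 Å. To compare progress we need bond orders, and charges are IAO charges and bond orders are Wiberg bond orders in the IAO basis, at B3LYP-D3(BJ)/def2-SVP. At the transition state, C9-C8 is further along than N1-N5, because the bond order of C9-C8 at the transition state, 0.47, is larger than that of N1-N5, 0.30. Bond by bond, C9-C8 has made 48% of its change in bond order at the transition state, and N1-N5 has made 27% of its change in bond order. What about the three bonds already present? The same structure has a C9-N6 bond order of 1.20, a C8-N5 bond order of 1.51 and an N6-N1 bond order of 2.35. Where on the path does all this stand? The transition state is early, and the path has a single stage.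

Energies come next, and here is their convention: unless something else is named, an energy here is an electronic energy at ωB97M-V/def2-TZVP on geometries from B3LYP-D3(BJ)/def2-SVP in the gas phase, and a barrier is counted from the separated molecules. What does it cost to bend each partner into shape? The electronic distortion energy of partner B at B3LYP-D3(BJ)/def2-SVP in the gas phase, 12.4 kcal/mol, is smaller than that of partner A, 22.2 kcal/mol. In the calculation, the 22.2 kcal/mol of electronic energy to distort partner A, the 12.4 kcal/mol of electronic energy to distort partner B and the electronic interaction energy of -21.3 kcal/mol between them add up to the barrier of 13.3 kcal/mol in electronic energy above the separated molecules at B3LYP-D3(BJ)/def2-SVP in the gas phase. How high is the climb on the reference method? The calculation gives a barrier of 17.1 kcal/mol in electronic energy above the separated molecules at ωB97M-V/def2-TZVP//B3LYP-D3(BJ)/def2-SVP in the gas phase. And where does the step end? It ends with a -27.6 kcal/mol reaction energy in electronic energy between the separate, relaxed molecules of the two sides at ωB97M-V/def2-TZVP//B3LYP-D3(BJ)/def2-SVP in the gas phase.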